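`FC(F)(F)[C+]([CH:4]=[CH2:1])[C:2](Cl)=[CH2:9]`

The bonds to name here are C1-C9, C1-C4 and C2-C9, in the reaction `FC(F)(F)[C+]([CH:4]=[CH2:1])[C:2](Cl)=[CH2:9]>>FC(F)(F)C1=[C:2](Cl)[CH2:9][CH2:1][CH+:4]1`. As drawn, from left to right, this step is a 4 pi electrocyclic ring closure of a pentadienyl cation.

The reactant is an open chain of five carbon atoms, drawn with a positive charge on its middle carbon. That middle carbon has no label, and it bears the trifluoromethyl group. On one side of it stands C4, which bears one hydrogen and is double-bonded to C1, a methylene end. On the other side stands C2, which bears a chlorine atom and is double-bonded to C9, a second methylene end. So the chain has C1 at one tip and C9 at the other, and these are the two atoms that have to meet. Each of them carries two hydrogens and no other substituent. The chlorine atom and the trifluoromethyl group both stand on inner atoms of the chain, one on C2 and the other on the middle carbon.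

One bond has to be made: C1-C9 forms and joins the two tips. No bond breaks outright. C1-C4 drops to a single bond, and C2-C9 drops to a single bond.

The product is a ring of five carbon atoms, closed by the new bond, with C1 and C9 as two neighbouring methylene groups. A double bond now joins C2, with its chlorine atom, to the ring carbon bearing the trifluoromethyl group. The positive charge is drawn on C4, which bears one hydrogen.

Both barriers are electronic energies in the gas phase, counted from the reactant at its lowest located minimum, on geometries from B3LYP-D3(BJ)/def2-SVP. 1.4 kcal/mol at M06-2X/def2-TZVP, 0.6 kcal/mol at ωB97M-V/def2-TZVP: this step's barrier moves by -0.8 kcal/mol between the two. That move has a median of -1.2 kcal/mol in its class (87 steps computed alike) and runs from -1.7 kcal/mol to -0.7 kcal/mol in eight of ten: this step lies inside that span. In eight of ten or more of these steps the class's median, added to the barrier at M06-2X/def2-TZVP, gave the barrier at ωB97M-V/def2-TZVP to within 0.5 kcal/mol: on a next step of the class computed alike allow for that much. For this step the sum is 0.2 kcal/mol and the barrier at ωB97M-V/def2-TZVP 0.6 kcal/mol: 0.4 kcal/mol apart, within the allowance; taken as it is, the barrier at M06-2X/def2-TZVP misses that at ωB97M-V/def2-TZVP by 0.8 kcal/mol; this step is one of the 87 steps counted.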